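The reaction as drawn is `CC/[N:9]=[C:4](\C)[CH-:7][N+:3]#[C:5]CC(C)C>>CC[n:9]1[c:4](C)[cH:7][n:3][c:5]1CC(C)C`. On the left, N9 carries an ethyl group and is double-bonded to C4, which carries a methyl group. C4 is joined to C7, which bears one hydrogen and the formal negative charge. C7 is joined to N3, which bears the formal positive charge, and N3 is triple-bonded to C5, which carries an isobutyl group. So N9 and C5 are the two ends of the chain N9, C4, C7, N3, C5, and three atoms lie between them.

As drawn, from left to right, this step is a ring closure of a C-imidoyl nitrile ylide to an imidazole.

What has to change to get there? On the right stands `CC[n:9]1[c:4](C)[cH:7][n:3][c:5]1CC(C)C`, which holds a five-membered ring. The new bond is C5-N9. C7-C4 gains double-bond character and C4-N9 drops to a single bond, while C5-N3, drawn triple on the left, is a ring bond on the right. The ethyl group stays on N9, the methyl group on C4 and the isobutyl group on C5.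

How high is the climb to the saddle point of this closure, and what exactly does that number count? One saddle point can be quoted as several numbers, all correct, so the convention comes ahead of the value. What follows is electronic energy at ωB97M-V/def2-TZVP on geometries from B3LYP-D3(BJ)/def2-SVP in the gas phase, with each barrier counted from the reactant at its lowest located minimum, wherever nothing else is named. Counted this way, the ring closure has a barrier of 0.8 kcal/mol at ωB97M-V/def2-TZVP//B3LYP-D3(BJ)/def2-SVP in the gas phase, in electronic energy, above the reactant at its lowest located minimum.

Does that number stay put when the energy is taken at other levels on the same geometries? With the saddle point and the minima on both sides kept as optimised at B3LYP-D3(BJ)/def2-SVP, the barrier in electronic energy above the reactant at its lowest located minimum in the gas phase comes to 2.1 kcal/mol at B3LYP-D3(BJ)/def2-SVP, 2.8 kcal/mol at M06-2X/6-31G(d), 1.3 kcal/mol at ωB97X-D/6-311+G(d,p) and 0.8 kcal/mol at ωB97M-V/def2-TZVP.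

How large is the shift against the level that produced the geometries? In electronic energy in the gas phase, the change from B3LYP-D3(BJ)/def2-SVP to M06-2X/6-31G(d)//B3LYP-D3(BJ)/def2-SVP moves the barrier, counted from the reactant at its lowest located minimum, by 0.7 kcal/mol: the two values count as about the same. A second comparison starts from the same geometries. In electronic energy in the gas phase, the change from B3LYP-D3(BJ)/def2-SVP to ωB97X-D/6-311+G(d,p)//B3LYP-D3(BJ)/def2-SVP moves the barrier, counted from the reactant at its lowest located minimum, by 0.8 kcal/mol: the two values count as about the same.

Where does the closure lead, once the ring stands?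

The step has a reaction energy of -66.6 kcal/mol at ωB97M-V/def2-TZVP//B3LYP-D3(BJ)/def2-SVP in the gas phase, in electronic energy, between the minima at the two ends of the path. It has a reaction energy of -59.4 kcal/mol at B3LYP-D3(BJ)/def2-SVP in the gas phase, in electronic energy, between the minima at the two ends of the path.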